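Look at what sits on the reacting atoms in the reaction as drawn: `C/[N+:6]([O-:8])=[CH:5]/c1cccc(Cl)c1.FC(F)(F)[C:4]#[CH:1]>>C[N:6]1[O:8][CH:1]=[C:4](C(F)(F)F)[C@@H:5]1c1cccc(Cl)c1`. Take the left partner. C5 carries one hydrogen and a meta-chlorophenyl group, and a double bond joins it to N6. N6 carries a methyl group and O8, with a formal plus on N6 and a formal minus on O8. Now the right partner. What stands on its triple bond? C1 is the terminal carbon and carries one hydrogen, while C4 carries the trifluoromethyl group. So you have a chain of three atoms, C5, N6 and O8, and a pair of carbons, C4 and C1.

Which end meets which? You can read that off the product. C5 is bonded to C4 there, and O8 is bonded to C1, so the carbon with the aryl group and the carbon with the trifluoromethyl group are neighbours. What happens to the old bonds? C5-N6 drops to a single bond, and C4-C1 drops to a double bond. N6-O8 is drawn as a single bond on both sides. Two bonds form, C5-C4 and O8-C1, in the same step.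

Now look at the product as a whole. Its ring has five atoms: N6, O8, C1, C4 and C5. The formal charges on N6 and O8 are gone. C5 is now a stereocentre, carrying hydrogen, the aryl group, N6 and C4. Does any atom leave? None does: every atom of both partners is in the product, and no hydrogen changes its carbon. The chlorine and the three fluorines stand on none of the reacting atoms. And the saddle point between the two sides? There the reacting atoms form a ring of five atoms.

Each number in a solvent rests on single points at the gas-phase geometries, in electronic energy at B3LYP-D3(BJ)/def2-SVP, and is set against the gas phase; the barrier is counted from the complex of the two partners; up to 0.5 kcal/mol counts as about the same. The calculation finds a barrier of 14.5 kcal/mol in the gas phase for this step. In the conductor-like model acetonitrile raises the barrier by 0.6 kcal/mol and toluene raises it by 0.3 kcal/mol: the second counts as about the same as in the gas phase. In SMD acetonitrile raises the barrier by 0.3 kcal/mol and toluene raises it by 0.3 kcal/mol: both count as about the same as in the gas phase. For each solvent the two continuum models, the conductor-like one and SMD, give barriers within 0.5 kcal/mol of each other. By charge is meant the IAO charge. The labelled atoms are C1 and C4 of the triple bond, C5 and N6 of the double bond, and O8 on the nitrogen; at them C5-C4 and O8-C1 form, C5-N6 drops to a single bond and C4-C1 drops to a double bond. Signs aside, the labelled atoms bear 0.23 e less charge at the transition state than at the reactant end of the path. In every 100 steps computed alike whose labelled atoms bear over 0.10 e less charge, signs aside, at the transition state, acetonitrile in the conductor-like model lowers the barrier in 31, raises it in 33 and leaves it about the same in 36: this step belongs to the 33 with the higher barrier; in SMD acetonitrile leaves this step's barrier about the same.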